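Which bonds have to be made and which broken in `C[B:2](C)[CH2:4][C:7](c1ccccc1F)=[O:8]>>C[B:2](C)[O:8][C:7](c1ccccc1F)=[CH2:4]`? You have to make B2-O8 and break B2-C4. The step drawn here, read from left to right, is a 1,3-shift of boron from carbon to oxygen in an alpha-boryl ketone.

Now read the left side of the arrow with me. What does boron carry? B2 has three carbon neighbours: two methyl groups and the methylene carbon C4. The drawing gives it no formal charge. And what is C4? It bears two hydrogens and stands between B2 and the carbonyl carbon C7. C7 holds O8 by a double bond, and its third substituent is a benzene ring. That ring carries one fluorine, on the ring carbon next to the one attached to C7. Follow the bonds and you find an open chain of four atoms, B2, C4, C7 and O8, with boron at one end and oxygen at the other. Those are the reacting atoms.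

What is new on the right of the arrow? Boron now bears oxygen: B2-O8 is the new bond, and B2 has lost C4. C4-C7 rises to a double bond, which makes C4 a terminal methylene end. C7-O8 drops to a single bond, and O8 now bridges C7 and B2. How many bonds does that touch? Four: one forms, one breaks, and two change their order. Which groups stay as they were? You keep the two methyl groups on B2, the two hydrogens on C4, and the fluorinated ring on C7.

Counted from the reactant at its lowest located minimum: electronic energies, gas phase, geometries from B3LYP-D3(BJ)/def2-SVP throughout. From M06-2X/def2-TZVP to ωB97M-V/def2-TZVP this step's barrier goes from 9.7 kcal/mol to 10.2 kcal/mol: by +0.5 kcal/mol. For that change the class's median is +0.5 kcal/mol over 50 steps computed alike; eight of ten lie between +0.1 kcal/mol and +1.0 kcal/mol; this step lies inside that span. A small median move, +0.5 kcal/mol: what counts on a next step of this class computed alike is the allowance, 0.5 kcal/mol around the barrier at M06-2X/def2-TZVP with the median added: it held in eight of ten or more of these steps. For this step the sum is 10.2 kcal/mol and the barrier at ωB97M-V/def2-TZVP 10.2 kcal/mol: 0.0 kcal/mol apart, within the allowance; without the median added the miss is 0.5 kcal/mol; this step is itself among the 50 steps counted.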